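`Br[C:4]([CH:9]=[CH2:3])=[CH2:1].COC[CH:2]=[O:7]`

What does swapping the group on C2 of the aldehyde, cyclopropyl for methoxymethyl, do to the barrier of this ring closure?

Let us start with what is drawn. The diene `[CH2:3]=[CH:9][C:4](=[CH2:1])Br` is common to both reactions, with a bromine on C4. One aldehyde is `COC[CH:2]=[O:7]`, the other is `[O:7]=[CH:2]C1CC1`, and the only difference between them is the group on the carbonyl carbon C2. That position matters for a simple reason you can see at once: C2 is itself a reacting atom. Two bonds form, C3-C2 and C1-O7. C2-O7 drops to a single bond, C3-C9 and C4-C1 each drop to a single bond, and C9-C4 rises to a double bond. The products are `COC[C@@H:2]1[CH2:3][CH:9]=[C:4](Br)[CH2:1][O:7]1` and `Br[C:4]1=[CH:9][CH2:3][C@@H:2](C2CC2)[O:7][CH2:1]1`, each with a six-membered ring holding one oxygen. The ether oxygen of the methoxymethyl group stands one atom removed from C2.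

Now for what one might reason from those drawings alone. One would expect the bent bonds of the cyclopropyl ring to feed electron density into the carbonyl, and that should make C2 less electrophilic and raise the barrier. The ether oxygen of the methoxymethyl group should instead pull electrons away by induction, and that pull should make C2 more electrophilic. The forecaster also thought that the flexible chain could rotate clear of the diene, while the rigid ring would have no such relief. The forecaster expected the methoxymethyl member to have the lower barrier, and it guessed a size for the gap between the two.

Barriers are counted from the separated molecules; unless something else is named they are given in electronic energy, in the gas phase, at ωB97M-V/def2-TZVP//B3LYP-D3(BJ)/def2-SVP. Each member's transition state is the exo one; the endo paths are not compared here. As to the order of the two members, the blind forecast that the methoxymethyl member would have the lower barrier holds: the barrier in electronic energy above the separated molecules at ωB97M-V/def2-TZVP//B3LYP-D3(BJ)/def2-SVP in the gas phase for the methoxymethyl member, 25.5 kcal/mol, is lower than that for the cyclopropyl member, 30.8 kcal/mol. The blind forecast of 2.5 kcal/mol for the gap by which the methoxymethyl member would lie below the other, both barriers taken in electronic energy above the separated molecules at ωB97M-V/def2-TZVP//B3LYP-D3(BJ)/def2-SVP in the gas phase, came out 2.8 kcal/mol too small. Stated from one member to the other, the barrier in electronic energy above the separated molecules at ωB97M-V/def2-TZVP//B3LYP-D3(BJ)/def2-SVP in the gas phase of the methoxymethyl member lies 5.3 kcal/mol below that of the cyclopropyl member.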